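The forecaster could see the two molecules and the bonds that change, and it could see no number of the calculation. The step as drawn is `N#Cc1cccc([CH:9]=[CH2:2])c1.C[C:4](=[O:1])[O:7][OH:6]>>N#Cc1cccc([C@H:9]2[CH2:2][O:6]2)c1.C[C:4]([OH:1])=[O:7]`.

The step drawn here, read from left to right, is an epoxidation of an alkene by a peracid (the Prilezhaev reaction).

Partner A is `[CH2:2]=[CH:9]c1cccc(C#N)c1`, which bears C2 and C9, and partner B is `C[C:4](=[O:1])[O:7][OH:6]`, which bears O1, C4, H6, O6 and O7.

What do the drawings settle? In partner A a cyano group and a two-carbon alkene chain stand meta to each other on a benzene ring. C9 is the alkene carbon joined to the ring, and C2 is the methylene end. In partner B, O6 carries H6 and is joined to O7, while O7 is bonded to the carbonyl carbon C4, which also bears O1. The new bonds are C2-O6, C9-O6 and H6-O1, and the bonds that break are O6-H6 and O6-O7. C2-C9 drops to a single bond, C4-O1 drops to a single bond, and O7-C4 rises to a double bond.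

How high should the barrier be? The forecaster reasoned that the aryl ring on the alkene would lower it. It expected the meta cyano group to push it back up. It argued that this group would withdraw electron density and make the alkene a poorer nucleophile.

What should the transition state look like? The forecaster pictured an early one, with long new carbon-oxygen bonds and an oxygen-oxygen bond only partly stretched. It reasoned that C9 would carry partial cationic character spread into the ring, and that O6 would stay further from C9 than from C2. The proton was thought to remain essentially bound to O6 on its way toward O1.

Now the structure itself. The optimised geometry has a single imaginary frequency of 478i cm-1. Between O6 and C9, the calculation has C9-O6 at 2.29 Å at the transition state, against C9-O6 at 1.44 Å at the product end of the path.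

The blind forecast of 2.25 Å for C9-O6 at the transition state is 0.04 Å shorter than the calculated value and counts as a hit.

The other alkene carbon comes next. C9-O6 at the transition state, 2.29 Å, is longer than C2-O6, 1.89 Å.

And the proton? H6 sits on O6 with O6-H6 at 1.01 Å at the transition state, against O6-H6 at 0.99 Å at the reactant end of the path.

The blind forecast of 1.01 Å for O6-H6 at the transition state is exactly the calculated value and counts as a hit.

On its other side, O6-H6 at the transition state, 1.01 Å, is shorter than H6-O1, 1.62 Å. The oxygen-oxygen bond stands with O6-O7 at 1.83 Å at the transition state, against O6-O7 at 1.43 Å at the reactant end of the path.

How far has each bond come? By bond order is meant the Wiberg bond order in the IAO basis, by charge the IAO charge, at B3LYP-D3(BJ)/def2-SVP. At the alkene, the bond order of C2-O6 at the transition state, 0.42, is larger than that of C9-O6, 0.21. In terms of progress, C2-O6 has made 45% of its change in bond order at the transition state, and C9-O6 has made 23% of its change in bond order. On the peracid side, the bond order of O6-O7 at the transition state, 0.51, is smaller than that of O6-H6, 0.70. There, O6-O7 has made 48% of its change in bond order at the transition state. The proton's two bonds come next: H6-O1 has made 13% of its change in bond order, and O6-H6 has made 11% of its change in bond order. Over the whole set, the several forming and breaking bonds have made 28% of their change in bond order on average. The structure also has a synchronicity of 0.67 at the transition state.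

The blind forecast that the transition state would be early holds: the saddle point is early.

Does anything intervene on the way there? The path has a single stage. Between the molecules, partner A has given up 0.29 e of charge at the transition state, and partner B has taken up 0.29 e of charge at the transition state.

Finally, the energies. Energies are given in electronic energy at ωB97M-V/def2-TZVP//B3LYP-D3(BJ)/def2-SVP in the gas phase and a barrier is counted from the separated molecules, unless something else is named. What does each molecule pay to take up its shape? Here, the electronic distortion energy of partner B at B3LYP-D3(BJ)/def2-SVP in the gas phase, 26.1 kcal/mol, is larger than that of partner A, 2.5 kcal/mol. Once the attraction between the two is included, the 2.5 kcal/mol of electronic energy to distort partner A, the 26.1 kcal/mol of electronic energy to distort partner B and the electronic interaction energy of -15.2 kcal/mol between them add up to the barrier of 13.4 kcal/mol in electronic energy above the separated molecules at B3LYP-D3(BJ)/def2-SVP in the gas phase. The step as a whole comes with a -48.7 kcal/mol reaction energy at ωB97M-V/def2-TZVP//B3LYP-D3(BJ)/def2-SVP in the gas phase, in electronic energy, between the separate, relaxed molecules of the two sides. For the climb itself, the calculation arrives at a 25.8 kcal/mol barrier at ωB97M-V/def2-TZVP//B3LYP-D3(BJ)/def2-SVP in the gas phase, in electronic energy, above the separated molecules.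

The blind forecast of 16.0 kcal/mol for the barrier in electronic energy above the separated molecules at ωB97M-V/def2-TZVP//B3LYP-D3(BJ)/def2-SVP in the gas phase lies 9.8 kcal/mol under the calculated value.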